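`O=[N+]([O-])[C:8]1=[CH:4]CCC1.C[C:5](=[O:10])[O:3][OH:7]>>O=[N+]([O-])[C@:8]12CCC[C@H:4]1[O:7]2.C[C:5]([OH:10])=[O:3]`

`FC(F)(F)[C:8]1=[CH:4]CCC1.C[C:5](=[O:10])[O:3][OH:7]>>FC(F)(F)[C@:8]12CCC[C@H:4]1[O:7]2.C[C:5]([OH:10])=[O:3]`

The two reactions drawn here belong to one class: read from left to right, each is an epoxidation of an alkene by a peracid (the Prilezhaev reaction).

One group separates the two reactions: the nitro member carries a nitro group where the trifluoromethyl member carries a trifluoromethyl group. In both, this group is bonded to C8, an alkene carbon that gains a bond to oxygen, and it therefore sits on a reacting atom. Each alkene is a substituted cyclopentene, with a five-membered carbon ring holding the double bond. Its double bond joins C8 to C4, and C4 bears one hydrogen. The partner in both reactions is peracetic acid, in which the carbonyl carbon C5 holds a methyl group, the carbonyl oxygen O10 and O3. O3 is bonded in turn to O7, and O7 carries H7. The same changes occur in both reactions. C8-O7 and C4-O7 form, O7-O3 and O7-H7 break, and H7-O10 forms. C8-C4 drops to a single bond, C5-O10 drops to a single bond, and O3-C5 rises to a double bond. Each reaction gives acetic acid and an epoxide. The epoxide has a three-membered ring containing one oxygen, fused to the five-membered carbon ring. In it, O7 bridges C8 and C4, and the changed group remains on C8.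

No lower barrier is named where the two lie within 1.0 kcal/mol; the zero of both barriers is the separated molecules; the geometries come from the gas phase for both media; all barriers here are electronic energies from one level, B3LYP-D3(BJ)/def2-SVP. The barriers in the gas phase are 13.9 kcal/mol for the nitro member and 12.4 kcal/mol for the trifluoromethyl member; the gap is 1.5 kcal/mol, and the lower barrier is the trifluoromethyl member's. For the nitro member the barrier in a conductor-like polarizable continuum model of acetonitrile is 13.8 kcal/mol, for the trifluoromethyl member it is 10.7 kcal/mol: the trifluoromethyl member has the lower one, by 3.1 kcal/mol. The change from the gas phase to the conductor-like model of acetonitrile moves the nitro member's barrier by -0.1 kcal/mol and the trifluoromethyl member's by -1.7 kcal/mol; taken as the trifluoromethyl member's barrier less the nitro member's, the gap is -1.5 kcal/mol in the gas phase and -3.1 kcal/mol in the conductor-like model of acetonitrile, a move of 1.6 kcal/mol. For the 539 pairs counted in this class, which 397 reactions make up, the median size of a barrier's move is 1.7 kcal/mol, that of a gap's move 0.5 kcal/mol; 1.3 kcal/mol or less holds for eight of ten gaps; among the 380 pairs with a called gap in the gas phase the order is the same in the conductor-like model of acetonitrile for 320, the other way round for 3 and too close to call for 57; this pair is one of those counted. Where a further pair of the class comes in, the gap in the gas phase carries over to the conductor-like model of acetonitrile as it is, within 1.3 kcal/mol in eight cases of ten; a barrier by itself moves by 1.7 kcal/mol in the median, at least twice as far as a gap (0.5 kcal/mol); the 1.3 kcal/mol comes from the spread of the gaps' moves and holds nothing of the error of the continuum model. Worked on this pair: a move of 1.6 kcal/mol, beyond the 1.3 kcal/mol that eight of ten keep; and the order stands: the lower barrier is the trifluoromethyl member's in the gas phase and in the conductor-like model of acetonitrile.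

How often such an estimate holds was counted on some computed cases of the class; for further cases it may hold less often.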